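Exam question: which bonds change in this step, what stands at its reacting atoms on each side, and what margin belongs to a further step of its class?

Answer: in `C[Si-:7](C)[S@H+:3]CCC(F)(F)F>>C[SiH:7](C)[S:3]CCC(F)(F)F`, the left side has Si7 bearing two methyl groups, and S3, bonded to Si7, bearing H3 and a chain of two methylene groups that ends in a trifluoromethyl group.

As drawn, from left to right, this step is a shift of a hydrogen from sulfur to silicon in the Lewis adduct of a silylene with a single thiol molecule, the second half of the insertion into the S-H bond, computed in the gas phase.

The reactant `C[Si-:7](C)[SH+:3]CCC(F)(F)F` is a single molecule with two formal charges, negative on Si7 and positive on S3. Si7 has three partners in it: the two methyl carbons and S3. S3 also has three partners: Si7, H3 and the methylene carbon at the head of the chain. The product `C[SiH:7](C)[S:3]CCC(F)(F)F` is a neutral molecule, with a formal charge on none of its atoms. On the product side the new bond is Si7-H3, and the bond S3-H3 is gone. Si7 there has four partners: the two methyl carbons, the former H3 and S3. S3 there has two partners: Si7 and the methylene carbon.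

Both levels are run on one set of geometries, from B3LYP-D3(BJ)/def2-SVP; electronic energies in the gas phase are used throughout; each reaction energy is taken between the reactant and the product, each at its lowest located minimum. For this step the calculation gives a reaction energy of -52.5 kcal/mol at B3LYP-D3(BJ)/def2-SVP and of -55.9 kcal/mol at ωB97M-V/def2-TZVP; the shift is -3.4 kcal/mol. Among the 141 steps counted for this class, the shift has its median at -1.7 kcal/mol; -2.5 kcal/mol to -0.9 kcal/mol holds eight of ten; this step is not among those counted; it lies under that span. As to a further step of the class, its reaction energy at B3LYP-D3(BJ)/def2-SVP less 1.7 kcal/mol stands for the one at ωB97M-V/def2-TZVP, allowing 0.8 kcal/mol, as far as that span reaches from the median; that margin is on the change of level alone. Worked on this step, -52.5 kcal/mol less 1.7 kcal/mol makes -54.2 kcal/mol; at ωB97M-V/def2-TZVP the calculation gives -55.9 kcal/mol; the two values lie 1.7 kcal/mol apart, outside the margin; without the median shift the two values lie 3.4 kcal/mol apart.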